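What do the drawn structures alone tell us? The reactant `C[CH:8](C)[N:5](N)[C:3](O)=[C:2]=O` has an isopropyl group whose central carbon C8 is bonded to the nitrogen N5. N5 also bears an amino group and is bonded to C3. C3 carries a hydroxyl group and is double-bonded to C2, and C2 is double-bonded to an oxygen atom. The product `C[CH:8](C)[C:2](=O)/[C:3](O)=[N:5]/N` has the same isopropyl group on C2, which is drawn as a ketone carbon, and N5 keeps its amino group.

Which bonds must change? C8-N5 breaks. C8-C2 forms. C3-C2 drops to a single bond, and C3-N5 rises to a double bond. The four reacting atoms N5, C3, C2 and C8 form a ring of four atoms at the transition state, so the isopropyl carbon sits between the atom that gives it up and the atom that takes it.

What would one say without any number? The forecaster reasoned that the bond from the isopropyl carbon to nitrogen is the weaker and more polarizable of the two. It reasoned that the lone pair on the nitrogen is eager to build the imine. The breaking bond should therefore be well stretched while the new carbon-carbon bond would have little substance. On the height of the climb, the forecaster argued that a shift across a single atom is geometrically awkward, and it thought that the cumulene would have to bend. It expected this to cost a good deal despite a strong pull toward the product, and it expected the secondary carbon to help only modestly.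

How long are the two bonds at the saddle point? The calculation gives C8-N5 at 2.21 Å and C8-C2 at 2.38 Å at the transition state. On the breaking bond: the forecast of 2.05 Å for C8-N5 came out 0.16 Å too short. On the forming bond: the forecast of 2.15 Å for C8-C2 came out 0.23 Å too short.

Distances alone do not say how far a bond has changed, and a measure has to be named for that: the bond orders are of Wiberg's kind, in the IAO basis and the charges are IAO charges, at B3LYP-D3(BJ)/def2-SVP on the data set's geometries. By that measure the calculation finds C8-N5 with a bond order of 0.39 at the transition state and C8-C2 with a bond order of 0.25. On how far each has come: C8-N5 has made 59% of its change in bond order, and C8-C2 has made 25% of its change in bond order. On the two changing bonds: the blind forecast that C8-N5 would be further along than C8-C2 at the transition state holds: C8-N5 is further along than C8-C2 at the transition state. What of the two bonds that only change their order? The calculation gives C3-C2 with a bond order of 1.46 at the transition state and C3-N5 with a bond order of 1.19. Where does the saddle point stand between the two sides? For the pair as a whole, the two forming and breaking bonds have made 42% of their change in bond order on average, and the saddle point is central.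

Does the isopropyl carbon carry positive charge while it sits between its two partners? The calculation puts a charge of -0.09 e on C8 at the transition state, beside a charge of -0.15 e on N5 and a charge of 0.27 e on C2.

Now the energies, and what has to be known about them beforehand is their convention: unless something else is named, an energy here is an electronic energy at B3LYP-D3/TZVP in the gas phase, and a barrier is counted from the reactant as the data set optimised it on its own. The RGD1 data set gives the energies, at B3LYP-D3/TZVP; ours, on the set's geometries, are the bond orders and charges, at B3LYP-D3(BJ)/def2-SVP; the set assigned the saddle point to this reaction with a trained classifier, and it reports no path followed from it at a DFT level. The data set lists this step in the opposite direction: the side told here as the reactant is the one that it lists as the product, and the barrier told here is counted from the data set's own energies of the saddle point and of that side.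

How high is the climb? The calculation gives a 53.8 kcal/mol barrier in electronic energy at B3LYP-D3/TZVP in the gas phase (above the reactant as the data set optimised it on its own). On the barrier: the blind forecast of 38.0 kcal/mol for the barrier in electronic energy at B3LYP-D3/TZVP in the gas phase (above the reactant as the data set optimised it on its own) came out 15.8 kcal/mol too low. How do the two sides compare? The calculation gives a reaction energy in electronic energy at B3LYP-D3/TZVP in the gas phase (between the molecules of the two sides, each as the data set optimised it on its own) that comes to -46.5 kcal/mol. And the way back? For that direction the calculation gives a reverse barrier in electronic energy at B3LYP-D3/TZVP in the gas phase (above the product as the data set optimised it on its own) that comes to 100.3 kcal/mol.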